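Which bonds have to be made and which broken in `FC(F)[C@@H:8]([CH:7]=[CH2:6])[O:1][C:2](C(F)(F)F)=[NH:9]>>FC(F)/[CH:8]=[CH:7]/[CH2:6][NH:9][C:2](C(F)(F)F)=[O:1]`? As drawn, from left to right, this step is a [3,3]-sigmatropic rearrangement of an allylic imidate to an amide (the Overman type). You can read the answer off the labels: N9-C6 forms and O1-C8 breaks. What are you starting from? The reactant is an imidate in which O1 links C2 to C8. C2 bears a trifluoromethyl group and a double bond to N9, and N9 carries one hydrogen. What sits at C8? It is a stereocentre with one hydrogen, a difluoromethyl group and a vinyl group made up of C7 and C6, with C6 as the methylene end. Now look at the product, an amide. Around C2, you see that C2-O1 rises to a double bond and N9-C2 drops to a single bond. What happens along the carbon chain? C8-C7 rises to a double bond, drawn trans, with the difluoromethyl group on C8 and C6 on C7. C7-C6 drops to a single bond. The stereocentre at C8 is gone from the drawing.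

A solvent model enters by single points alone, on the geometries optimised in the gas phase; a barrier is counted from the reactant at its lowest located minimum; every barrier here is an electronic energy at B3LYP-D3(BJ)/def2-SVP. This step has a barrier of 31.4 kcal/mol in the gas phase and one of 29.7 kcal/mol in a conductor-like polarizable continuum model of acetonitrile: the change of medium shifts the barrier by -1.7 kcal/mol. Across the 395 steps counted in this class, the shift of the barrier has -1.9 kcal/mol as its median and -3.3 kcal/mol to -0.4 kcal/mol as the span of eight in ten; this step belongs to those counted and lies within that span. For a further step that belongs to this class, the barrier in the conductor-like model of acetonitrile is estimated as the one in the gas phase less 1.9 kcal/mol, in most cases within 1.5 kcal/mol, the farthest that the span runs from its median; that margin is on the change of medium alone; more than half of the median shift is margin here (1.5 kcal/mol of 1.9 kcal/mol): the direction carries to a further step, the size much less so. For the step at hand, 31.4 kcal/mol less 1.9 kcal/mol gives 29.5 kcal/mol; the barrier computed in the conductor-like model of acetonitrile is 29.7 kcal/mol, a distance of 0.2 kcal/mol, inside the margin; with nothing taken off the gap would be 1.7 kcal/mol.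

How often such an estimate holds was counted on some computed cases of the class; for further cases it may hold less often.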